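`C[C:10]1=[CH:2][CH2:4][S:9](=O)(=O)[CH2:7][CH:3]=[C:8]1C=O>>C/[C:10]([CH:2]=[CH2:4])=[C:8](\C=O)[CH:3]=[CH2:7].O=[S:9]=O`

`C[C:10]1=[CH:2][CH2:4][S:9](=O)(=O)[CH2:7][CH:3]=[C:8]1C#N>>C/[C:10]([CH:2]=[CH2:4])=[C:8](\C#N)[CH:3]=[CH2:7].O=[S:9]=O`

One class holds both reactions shown: taken from left to right as drawn, either one is a cheletropic loss of sulfur dioxide from a 2,7-dihydrothiepine 1,1-dioxide to a hexa-1,3,5-triene whose middle double bond is cis along the chain.

The formyl member and the cyano member start from the same seven-membered ring of atoms, with S9 and its two oxygens standing between the methylene carbons C4 and C7. Each left-hand side is one molecule and each right-hand side is two. One of those two is sulfur dioxide, the same molecule for both members. The other is an open chain of six carbons, running from C4 through C2, C10, C8 and C3 to C7, with three double bonds along it. Reading across the arrow, I find two bonds gone, C4-S9 and C7-S9, and that opens the ring. The right-hand side has no link between atoms that were unbonded on the left. In the chain, C2-C10 and C8-C3 drop to single bonds, while C4-C2, C10-C8 and C3-C7 rise to double bonds. The one thing changed from member to member is the group on C8: a formyl group in the formyl member, a cyano group in the cyano member, on both sides of the arrow. It sits directly on an atom of two changing carbon-carbon bonds, C8-C3 and C10-C8. From the lost bonds to sulfur it sits further off, with C3 between C8 and C7.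

Reactants and products keep the structures optimised at B3LYP-D3(BJ)/def2-SVP, at whichever level their energy is computed; both reaction energies are defined alike: the difference between the separate, relaxed molecules of the two sides, with the left-hand side subtracted; two reaction energies within 1.0 kcal/mol of each other are too close to call; otherwise the more negative one is named as the lower; gas phase and electronic energy are common to the four reaction energies.

For the reaction energy at M06-2X/def2-TZVP the calculation returns 26.3 kcal/mol for the formyl member and 18.0 kcal/mol for the cyano member, so that the cyano member lies 8.3 kcal/mol lower.

At ωB97M-V/def2-TZVP the reaction energy of the formyl member is 26.4 kcal/mol and that of the cyano member 18.4 kcal/mol; the difference comes to 8.0 kcal/mol, and the lower value belongs to the cyano member.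

The difference, the cyano member's reaction energy less the formyl member's, is what a formal exchange would cost or give: the cyano member's reaction forwards together with the formyl member's backwards.

The shifts from M06-2X/def2-TZVP to ωB97M-V/def2-TZVP are +0.1 kcal/mol (the formyl member) and +0.4 kcal/mol (the cyano member); the difference between the two changes by 0.3 kcal/mol, from -8.3 kcal/mol to -8.0 kcal/mol.

For 128 pairs from 92 reactions of the class, signs aside, the median is 0.1 kcal/mol for a reaction energy's shift and 0.2 kcal/mol for a difference's change, and 0.4 kcal/mol bounds the change in eight pairs out of ten; 71 pairs can be ranked at M06-2X/def2-TZVP, and at ωB97M-V/def2-TZVP the ranking is unchanged in 67, reversed in none and lost, as too close, in 4; this pair was itself counted.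

For a pair of the class that was not counted, the difference at ωB97M-V/def2-TZVP can be put equal to the one at M06-2X/def2-TZVP, a rule that is off by 0.4 kcal/mol or less eight times out of ten; the lower member stays the lower in 67 of 71 pairs that can be ranked; in this class one reaction energy alone shifts no more than a difference changes: 0.1 kcal/mol against 0.2 kcal/mol in the median; the 0.4 kcal/mol reflects how the differences scatter, not how accurate either level is.

The rule, applied to this pair, misses by 0.3 kcal/mol, within the 0.4 kcal/mol allowed; and the cyano member keeps the lower reaction energy from M06-2X/def2-TZVP to ωB97M-V/def2-TZVP.

How often such an estimate holds was counted on some computed cases of the class; for further cases it may hold less often.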